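Look at the two structures with me, and begin where the forecaster began. The forecaster reasoned that an alkyl group shifting from one end of the amide unit to the other should give a product less stable than the reactant. That was its first thought, and the rest of its reasoning hangs on it.

Here is what you can read off the drawing yourself. The reactant is `C#CC[CH2:7][NH:8][CH:5]=[O:4]` and the product is `[H]/[N:8]=[CH:5]/[O:4][CH2:7]CC#C`. C7 is a methylene carbon that begins the butynyl chain. In the reactant it is bonded to N8, in the product to O4. So N8-C7 breaks and O4-C7 forms. C5-N8 rises to a double bond, and O4-C5 drops to a single bond. The hydrogen on N8 stays where it is. How many atoms make up the reacting ring? Four: C7, N8, C5 and O4.

Now the barrier, as the forecaster saw it. The forecaster argued that C7 would have to bridge N8 and O4 in a pinched four-membered array. It reasoned that a saturated carbon could not keep good overlap with both neighbours at once. The forecaster judged that the distant alkyne would lend no help to C7. A climb beyond thermal reach was what it expected.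

What about the look of the saddle point? The forecaster held that a less stable product should pull the transition state toward the product side, so it expected a late one. It expected the bond to nitrogen to be stretched well beyond a normal single bond. It pictured C7 skewed toward oxygen, so that the new bond to oxygen would be the shorter of the two.

Turn to the calculation, geometry before energy. For reference, the calculation gives an N8-C7 distance of 1.46 Å in the reactant as the data set optimised it, and it gives an O4-C7 distance of 1.44 Å in the product as the data set optimised it. The saddle point shows O4-C7 at 2.17 Å and N8-C7 at 2.20 Å at the transition state.

How far has each bond come? One convention is needed here: charges are IAO charges and bond orders are Wiberg bond orders in the IAO basis, at B3LYP-D3(BJ)/def2-SVP on the data set's geometries. The calculation finds N8-C7 with a bond order of 0.40 at the transition state and O4-C7 with a bond order of 0.37. On the share of each change: N8-C7 stands at 61% of its change in bond order, and O4-C7 stands at 40% of its change in bond order. Comparing the two, at the transition state, N8-C7 is further along than O4-C7. For the pair as a whole, on average the two forming and breaking bonds stand at 50% of their change in bond order at the transition state. The two bonds inside the amide unit appear as C5-N8 with a bond order of 1.60 and O4-C5 with a bond order of 1.41.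

Where does the charge sit? In the reactant the calculation gives N8 with a charge of -0.33 e in the reactant as the data set optimised it and C7 with a charge of -0.13 e. At the saddle point it gives N8 with a charge of -0.48 e at the transition state and C7 with a charge of -0.06 e.

Now you need the energies, and with them a convention: unless something else is named, an energy here is an electronic energy at B97-D3/def2-mSVP in the gas phase, and a barrier is counted from the reactant as the data set optimised it. The energies at B97-D3/def2-mSVP are those of the data set of Grambow, Pattanaik and Green; the set checked that the motion of the imaginary mode fits the bonds that change and reports no path followed down from the saddle point; bond orders, charges and any energy named at B3LYP-D3(BJ)/def2-SVP are ours, on the data set's geometries. How high is the climb? The calculation gives a 65.3 kcal/mol barrier in electronic energy at B97-D3/def2-mSVP in the gas phase (above the reactant as the data set optimised it). Between the two sides it gives a reaction energy of 19.8 kcal/mol in electronic energy at B97-D3/def2-mSVP in the gas phase (between the two sides as the data set optimised them). For the way back it gives a reverse barrier of 45.5 kcal/mol in electronic energy at B97-D3/def2-mSVP in the gas phase (above the product as the data set optimised it).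

That leaves the verdicts, one item at a time. On the barrier: the blind forecast of 65.0 kcal/mol for the barrier in electronic energy at B97-D3/def2-mSVP in the gas phase (above the reactant as the data set optimised it) came out 0.3 kcal/mol too low, which counts as a hit. On the breaking bond: the blind forecast of 2.05 Å for N8-C7 at the transition state came out 0.15 Å too short, which counts as a hit. On the forming bond: the forecast of 1.95 Å for O4-C7 came out 0.22 Å too short. On the position of the saddle point: the blind forecast that the transition state would be late does not hold: the transition state is central.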